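As drawn in `Fc1ccc([C:4]#[N+:2][O-:3])cc1.C[C:5]#[CH:7]>>C[c:5]1[c:4](-c2ccc(F)cc2)[n:2][o:3][cH:7]1`, the nitrile oxide `[O-:3][N+:2]#[C:4]c1ccc(F)cc1` carries a fluorophenyl group on C4, and the alkyne `[CH:7]#[C:5]C` carries a methyl group on C5 and a hydrogen on C7. The second member, `Fc1ccc([C:4]#[N+:2][O-:3])cc1.FC(F)(F)[C:5]#[CH:7]>>Fc1ccc(-[c:4]2[n:2][o:3][cH:7][c:5]2C(F)(F)F)cc1`, differs in one place: the alkyne `[CH:7]#[C:5]C(F)(F)F` has a trifluoromethyl group on C5 in place of the methyl group. Two bonds form, C4-C5 and O3-C7. The varied group sits directly on C5, an atom that gains a bond.

The forecaster reasoned that electron density would move from the nitrile oxide onto the alkyne. It expected the trifluoromethyl group to pull density strongly out of the triple bond and, probably mistakenly, to make C5 a better acceptor for C4; such a group usually makes the far carbon, C7, the electrophilic one, and the nucleophilic end of a nitrile oxide is the oxygen. It reasoned that a methyl group would push density mildly into the triple bond. The forecaster also expected a penalty from the size of the trifluoromethyl group, but it judged that penalty to be minor beside the electronic effect. It concluded that the trifluoromethyl member would have the lower barrier by a moderate margin.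

The setting, unless another is named: electronic energy, ωB97M-V/def2-TZVP//B3LYP-D3(BJ)/def2-SVP, the gas phase, with a barrier measured from the separated molecules. As to the direction of the effect, the blind forecast that the trifluoromethyl member would have the lower barrier holds: the barrier in electronic energy above the separated molecules at ωB97M-V/def2-TZVP//B3LYP-D3(BJ)/def2-SVP in the gas phase for the trifluoromethyl member, 10.5 kcal/mol, is lower than that for the methyl member, 16.6 kcal/mol. The blind forecast of 2.0 kcal/mol for the gap by which the trifluoromethyl member would lie below the other, both barriers taken in electronic energy above the separated molecules at ωB97M-V/def2-TZVP//B3LYP-D3(BJ)/def2-SVP in the gas phase, came out 4.1 kcal/mol too small. Read from one member to the other, the barrier in electronic energy above the separated molecules at ωB97M-V/def2-TZVP//B3LYP-D3(BJ)/def2-SVP in the gas phase of the methyl member lies 6.1 kcal/mol above that of the trifluoromethyl member.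

The group stands on C5, and the bond to look at is C4-C5. C4-C5 at the transition state of the trifluoromethyl member, 2.29 Å, is longer than that bond at the transition state of the methyl member, 2.24 Å. C7 carries a hydrogen, and its new bond goes to O3. O3-C7 at the transition state of the trifluoromethyl member, 2.20 Å, is shorter than that bond at the transition state of the methyl member, 2.26 Å.

How far each forming bond has come is a matter of bond order, and by bond order is meant the Wiberg bond order in the IAO basis, at B3LYP-D3(BJ)/def2-SVP. C4-C5 and O3-C7 are about equally far along at the transition state of the methyl member, and at the transition state of the trifluoromethyl member, O3-C7 and C4-C5 are about equally far along. The two members are about the same in the mean share of their change in bond order that the two forming bonds have made and the synchronicity, all at the transition state. On the position along the path, the transition state is early in both members.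

At the product end of the path, the reaction energy in electronic energy between the separate, relaxed molecules of the two sides at ωB97M-V/def2-TZVP//B3LYP-D3(BJ)/def2-SVP in the gas phase for the methyl member, -81.4 kcal/mol, is higher than that for the trifluoromethyl member, -88.9 kcal/mol.

Does the O3-C7 distance at the transition state go along with the barrier?

In this pair the lower barrier in electronic energy above the separated molecules at ωB97M-V/def2-TZVP//B3LYP-D3(BJ)/def2-SVP in the gas phase goes with the shorter O3-C7 distance at the transition state.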